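The forecaster had the drawn structures of the two molecules and the bonds that change, along with the level and the medium. It had no number from the calculation. The step on the page is `C/[N+:2]([CH2-:9])=[CH:3]\C.COC(=O)C[C:8]#[C:7]C>>COC(=O)C[C:8]1=[C:7](C)[CH2:9][N:2](C)[C@H:3]1C`.

The step drawn here, read from left to right, is a 1,3-dipolar cycloaddition of an azomethine ylide to an alkyne.

Partner A is `[CH2-:9]/[N+:2](C)=[CH:3]/C`, which bears N2, C3 and C9, and partner B is `C[C:7]#[C:8]CC(=O)OC`, which bears C7 and C8.

Read off the drawing, C3 carries a methyl group and C9 is a bare methylene end, with N2 between them. C7 carries a methyl group, and C8 carries the methylene that leads to the ester group. Two bonds form, C3-C8 and C9-C7, so a five-membered ring closes, the N2-C3 double bond drops to a single bond, and C7 and C8 stay joined by a double bond.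

The forecaster reasoned that partner A was a very reactive dipole. It thought partner B was a plain alkyne with the ester too remote to conjugate. The forecaster argued that the frontier orbital of partner A would sit so high that even this alkyne would be a good partner, and it inferred its barrier from that. It reasoned that C9 was an unsubstituted end with more carbanion character, while it thought of C3 as closer to an iminium carbon. The forecaster expected C9-C7 to stand at a shorter distance than C3-C8 at the saddle point. It expected both distances to be long because two pi bonds would turn into two sigma bonds in a strongly exothermic step, and it concluded that the transition state would be early.

Turning to the calculation, energies are given in electronic energy at ωB97M-V/def2-TZVP//B3LYP-D3(BJ)/def2-SVP in the gas phase and a barrier is counted from the complex of the two partners, unless something else is named. Charges are IAO charges and bond orders are Wiberg bond orders in the IAO basis, at B3LYP-D3(BJ)/def2-SVP. A chemist reading this wants three things: how high the climb is, how long the new bonds are at the saddle point, and how far they have come.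

First the climb. The calculation finds a 4.9 kcal/mol barrier at ωB97M-V/def2-TZVP//B3LYP-D3(BJ)/def2-SVP in the gas phase, in electronic energy, above the complex of the two partners. The blind forecast of 12.0 kcal/mol for the barrier in electronic energy above the complex of the two partners at ωB97M-V/def2-TZVP//B3LYP-D3(BJ)/def2-SVP in the gas phase lies 7.1 kcal/mol over the calculated value.

Next comes the cost of bending each partner into shape. The electronic distortion energy of partner B at B3LYP-D3(BJ)/def2-SVP in the gas phase, 7.6 kcal/mol, is larger than that of partner A, 4.3 kcal/mol. Opposite that cost stands an electronic interaction energy of -17.4 kcal/mol between the two distorted partners at the transition state at B3LYP-D3(BJ)/def2-SVP in the gas phase. Electrons move between the partners as well: partner A has given up 0.13 e of charge at the transition state, and partner B has taken up 0.13 e of charge at the transition state. Over the whole step the path reaches a reaction energy of -81.0 kcal/mol at ωB97M-V/def2-TZVP//B3LYP-D3(BJ)/def2-SVP in the gas phase, in electronic energy, between the minima at the two ends of the path.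

Now the saddle point itself, a true one with a single imaginary frequency of 250i cm-1. The optimised structure has C9-C7 measuring 2.49 Å at the transition state. The forecast of 2.22 Å for C9-C7 is 0.27 Å shorter than the calculated value. The second new bond comes out with C3-C8 measuring 2.58 Å. The forecast of 2.40 Å for C3-C8 is 0.18 Å shorter than the calculated value. In the finished ring the same two bonds appear as C9-C7 measuring 1.52 Å at the product end of the path and C3-C8 measuring 1.53 Å.

How far have the bonds come? The saddle point carries a bond order of 0.17 for C3-C8 at the transition state and a bond order of 0.19 for C9-C7. The bonds of the old framework stand at a bond order of 1.34 for C3-N2, a bond order of 1.33 for C9-N2 and a bond order of 2.59 for C8-C7. C3-C8 has covered 18% of the way to its product bond order, and C9-C7 has covered 19% of the way to its product bond order. The two forming bonds have made 18% of their change in bond order on average. The blind forecast that the transition state would be early holds: the saddle point is early.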